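`CC(=O)/[CH:9]=[N+:4](/C)[O-:3].C1[CH:6]=[CH:5]1>>CC(=O)[C@H:9]1[N:4](C)[O:3][C@@H:5]2C[C@H:6]12`

`C/[N+:4]([O-:3])=[CH:9]/C1CC1.C1[CH:6]=[CH:5]1>>C[N:4]1[O:3][C@@H:5]2C[C@@H:6]2[C@H:9]1C1CC1`

As drawn, from left to right, either reaction is a 1,3-dipolar cycloaddition of a nitrone to an alkene.

What stays the same in both reactions is the alkene, cyclopropene: a three-membered ring with a double bond between C5 and C6, closed by one methylene carbon. The nitrone core stays the same too: C9 is double-bonded to N4, N4 carries a methyl group and a formal plus charge, and O3 sits on N4 with a formal minus charge. C9 carries one hydrogen and one other group. In each reaction two bonds form, C9-C6 and O3-C5. C9-N4 drops to a single bond, and C6-C5 drops to a single bond. The other group on C9 is the one change. In the acetyl member it is an acetyl group, joined to C9 through a carbonyl carbon that also bears a methyl group. In the cyclopropyl member it is a cyclopropyl group, a saturated three-membered carbon ring joined to C9 through one ring carbon. In both members this group sits directly on an atom that gains a bond in the reaction. Each product is a neutral bicycle: a five-membered ring of O3, N4, C9, C6 and C5, fused along C6-C5 to the three-membered ring. N4 keeps its methyl group, and C9 keeps the group of its member.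

All barriers here come from one level, B3LYP-D3(BJ)/def2-SVP, in the gas phase; one set of geometries, from B3LYP-D3(BJ)/def2-SVP, serves both kinds of energy, and the harmonic frequencies come from there too; a barrier means, for both members, the height above the separated molecules; at 1.0 kcal/mol or less a gap counts as too close to call; a free energy here means 298.15 K and an ideal gas at 1 atm for every molecule; from two separated molecules a barrier in free energy also counts the free motion that is lost when the two move as one at the saddle point, which the electronic energy leaves out. In electronic energy one finds a barrier of 2.3 kcal/mol for the acetyl member and of 3.7 kcal/mol for the cyclopropyl member: the acetyl member has the lower barrier, by 1.4 kcal/mol. In free energy the barrier is 15.8 kcal/mol for the acetyl member and 17.6 kcal/mol for the cyclopropyl member; the gap is 1.8 kcal/mol, and the lower barrier is the acetyl member's. Going from electronic energy to free energy, the barrier of the acetyl member moves by +13.5 kcal/mol, that of the cyclopropyl member by +13.9 kcal/mol; the cyclopropyl member's barrier less the acetyl member's makes a gap of +1.4 kcal/mol before the change and of +1.8 kcal/mol after, a move of 0.4 kcal/mol. Across 211 counted pairs of 286 reactions in this class, the median size of a barrier's move is 14.6 kcal/mol, that of a gap's move 0.5 kcal/mol; 0.8 kcal/mol or less is the move of eight gaps in ten; counted over the 136 pairs whose gap is called in electronic energy: the same order in free energy in 116, the other order in none, too close to call in 20; this pair is one of those counted. With a further pair of the class in view, the gap in electronic energy stands for the gap in free energy, give or take 0.8 kcal/mol in eight cases of ten; a barrier by itself moves by 14.6 kcal/mol in the median, at least twice as far as a gap (0.5 kcal/mol); none of these numbers says how accurate the harmonic treatment is. Worked on this pair: a move of 0.4 kcal/mol, within the allowance of 0.8 kcal/mol; the order of the two holds, with the acetyl member the lower in electronic energy as in free energy.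

How often such an estimate holds was counted on some computed cases of the class; for further cases it may hold less often.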